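`C1COC([C:7](C2OCCO2)=[CH:4][CH2:1][N:8]=[N+:6]=[N-:5])O1>>C1COC([C:7](C2OCCO2)([N:5]=[N+:6]=[N-:8])[CH:4]=[CH2:1])O1`

`N#C[C:7](C#N)=[CH:4][CH2:1][N:8]=[N+:6]=[N-:5]>>N#C[C:7](C#N)([CH:4]=[CH2:1])[N:5]=[N+:6]=[N-:8]`

As drawn, from left to right, either reaction is a [3,3]-sigmatropic shift of an allylic azide (Winstein rearrangement).

The 1,3-dioxolan-2-yl member and the cyano member share one reacting skeleton: C1, a methylene carbon, carries the azide through N8; C1 is joined to C4; and C4, which bears one hydrogen, is double-bonded to C7. The azide chain runs N8, N6, N5, with N5 at its free end. In both members N5-C7 forms and N8-C1 breaks. In the same step C1-C4 rises to a double bond and C4-C7 drops to a single bond. The three nitrogens stay linked in the same sequence, and N8 becomes the free end of the azide chain.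

The one change between the members sits directly on C7, an atom that gains a bond in the reaction. C7 carries two 1,3-dioxolan-2-yl groups in the 1,3-dioxolan-2-yl member and two cyano groups in the cyano member. Each 1,3-dioxolan-2-yl group is a five-membered ring of three carbons and two oxygens, attached through the carbon between the oxygens. Each cyano group is attached through its carbon, which is triple-bonded to nitrogen. Each product is again an allylic azide: C7 bears N5, C4 and its two unchanged groups, while C4 and C1 make up a terminal vinyl group.

The geometries come from the gas phase for both media; for either member a barrier is the height above the reactant at its lowest located minimum; all barriers here are electronic energies from one level, B3LYP-D3(BJ)/def2-SVP; two barriers that lie 1.0 kcal/mol or less apart count as too close to call.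

The 1,3-dioxolan-2-yl member comes to a barrier of 24.6 kcal/mol in the gas phase, the cyano member to one of 32.3 kcal/mol: the 1,3-dioxolan-2-yl member has the lower one, by 7.7 kcal/mol.

In a conductor-like polarizable continuum model of acetonitrile the barrier is 23.5 kcal/mol for the 1,3-dioxolan-2-yl member and 33.5 kcal/mol for the cyano member: the two lie 10.0 kcal/mol apart, and the 1,3-dioxolan-2-yl member has the lower barrier.

Between the gas phase and the conductor-like model of acetonitrile the two barriers move by -1.1 kcal/mol (the 1,3-dioxolan-2-yl member) and +1.2 kcal/mol (the cyano member); with its sign, as the cyano member's barrier less the 1,3-dioxolan-2-yl member's, the gap reads +7.7 kcal/mol and then +10.0 kcal/mol: a move of 2.3 kcal/mol.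

Among 106 counted pairs that 82 reactions of the class form, a gap moves by 1.3 kcal/mol in the median where a barrier moves by 1.6 kcal/mol (sizes alone), and by 1.9 kcal/mol or less in eight pairs of ten; counted over the 92 pairs whose gap is called in the gas phase: the same order in the conductor-like model of acetonitrile in 88, the other order in none, too close to call in 4; this pair is among those counted.

Turning to a further pair of the class, the gap in the conductor-like model of acetonitrile is usually found within 1.9 kcal/mol of the gap in the gas phase; a single barrier moves further, though by less than twice as much: 1.6 kcal/mol in the median against 1.3 kcal/mol; these numbers are on the change of medium alone, not on how true the continuum model is.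

For this pair the gap's move is 2.3 kcal/mol: beyond the 1.9 kcal/mol of eight in ten; the 1,3-dioxolan-2-yl member has the lower barrier in the gas phase and in the conductor-like model of acetonitrile alike: the order holds.

How often such an estimate holds was counted on some computed cases of the class; for further cases it may hold less often.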